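The reaction under discussion is `C=[C:6]=[CH:9][CH:1](N)[OH:8]>>C=[C:6]([OH:8])/[CH:9]=[CH:1]\N`, in which a hydroxyl group changes its place on a carbon chain within one molecule. How high is the barrier, and what are the lengths of the forming and the breaking bond to oxygen at the transition state? Barriers are counted from the reactant as the data set optimised it on its own; unless something else is named they are given in electronic energy, in the gas phase, at B3LYP-D3/TZVP. The energies are the RGD1 data set's own, at B3LYP-D3/TZVP; the set assigned the saddle point to this reaction with a trained classifier and reports no path followed from it at a DFT level; bond orders and charges are ours, at B3LYP-D3(BJ)/def2-SVP on the data set's geometries.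

The solution begins with the drawn structures. In the reactant, C1 bears an amino group and the hydroxyl oxygen O8, and it is bonded to C9. C9 is doubly bonded to C6, the middle carbon of an allene whose other neighbour is a terminal methylene group. In the product, O8 stands on C6, which keeps its double bond to the methylene carbon. Two bonds to oxygen are therefore exchanged: C6-O8 forms and C1-O8 breaks. In the carbon chain, C6-C9 drops to a single bond and C9-C1 rises to a double bond. The hydrogen stays on O8 in both structures, so the hydroxyl group is transferred whole. The atoms C1, C9, C6 and O8 make up a ring of four at the saddle point.

Three questions remain that the structures leave open. How is O8 held between its two carbon atoms at the saddle point? How far has each of the two bonds to oxygen changed there? What does such a four-membered arrangement cost in energy?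

On the geometry, the calculation gives lengths of 1.76 Å for C6-O8 and 1.88 Å for C1-O8 at the transition state. The second question needs a definition: by bond order is meant the Wiberg bond order in the IAO basis, by charge the IAO charge, at B3LYP-D3(BJ)/def2-SVP on the data set's geometries. With these definitions, C6-O8 stands at 51% of its change in bond order at the transition state, and C1-O8 stands at 50% of its change in bond order. The carbon chain of the ring can be asked the same thing, and here the calculation gives a C6-C9 bond order of 1.54 and a C9-C1 bond order of 1.06.

On the energy, the calculation gives a 52.9 kcal/mol barrier in electronic energy at B3LYP-D3/TZVP in the gas phase (above the reactant as the data set optimised it on its own). How do the two sides stand to each other? The calculation gives a reaction energy of -22.2 kcal/mol in electronic energy at B3LYP-D3/TZVP in the gas phase (between the molecules of the two sides, each as the data set optimised it on its own). For the back reaction, it gives a reverse barrier of 75.1 kcal/mol in electronic energy at B3LYP-D3/TZVP in the gas phase (above the product as the data set optimised it on its own).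

In short: a barrier of 52.9 kcal/mol in electronic energy at B3LYP-D3/TZVP in the gas phase (above the reactant as the data set optimised it on its own); C6-O8 at 1.76 Å and C1-O8 at 1.88 Å at the transition state.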